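`C1CC1[NH+:7](C1CC1)[BH3-:4].C[CH:8]=[O:2]`

What can be read off the drawings before any number is asked for? The amine-borane `[BH3-:4][NH+:7](C1CC1)C1CC1` has two cyclopropyl groups on N7, which also carries H7, and B4 carries H4 among its hydrogens. The carbonyl molecule is the one that varies. It has a methyl group on the carbonyl carbon C8 in `C[CH:8]=[O:2]` and a hydrogen there in `[CH2:8]=[O:2]`. Two bonds form, H4-C8 and H7-O2, and two break, B4-H4 and H7-N7. The varied group therefore sits directly on an atom that receives a new bond.

What could one group on C8 do to such a transfer? The forecaster reasoned that delivery of H4 to C8 would be the rate-limiting part. The forecaster argued that a hydrogen on C8 would leave that carbon maximally electrophilic and open. A methyl group should push electron density toward C8 and stabilize the reactant carbonyl more than the transition structure. It should also come into contact with the cyclopropyl groups and the borane hydrogens as the ring closes. The forecaster thought the proton transfer would be nearly unchanged and that the small effect there would slightly favour the methyl member. The forecaster concluded that the hydrogen member would have the lower barrier, and it guessed a definite gap between the two.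

The level is ωB97M-V/def2-TZVP//B3LYP-D3(BJ)/def2-SVP in the gas phase and the energies are given in electronic energy, unless something else is named; a barrier is counted from the separated molecules. On the order of the two members: the blind forecast that the hydrogen member would have the lower barrier holds: the barrier in electronic energy above the separated molecules at ωB97M-V/def2-TZVP//B3LYP-D3(BJ)/def2-SVP in the gas phase for the methyl member, 3.4 kcal/mol, is higher than that for the hydrogen member, 0.1 kcal/mol. The blind forecast of 3.0 kcal/mol for the gap by which the hydrogen member would lie below the other, both barriers taken in electronic energy above the separated molecules at ωB97M-V/def2-TZVP//B3LYP-D3(BJ)/def2-SVP in the gas phase, came out 0.3 kcal/mol too small, which counts as a hit. Set side by side, the barrier in electronic energy above the separated molecules at ωB97M-V/def2-TZVP//B3LYP-D3(BJ)/def2-SVP in the gas phase of the methyl member lies 3.3 kcal/mol above that of the hydrogen member.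

What has to be known next is how the two transition states are built. The bond orders are of Wiberg's kind, in the IAO basis, at B3LYP-D3(BJ)/def2-SVP. The transition state is early in both members.

Start at C8, the atom that carries the change: how far has H4-C8 come beside B4-H4? B4-H4 and H4-C8 are about equally far along at the transition state of the methyl member, and at the transition state of the hydrogen member, B4-H4 and H4-C8 are about equally far along.

And where O2 takes H7 from N7? At the transition state of the methyl member, H7-O2 and H7-N7 are about equally far along, and at the transition state of the hydrogen member, H7-O2 and H7-N7 are about equally far along.

How do the two forming bonds stand against each other? At the transition state of the methyl member, H7-O2 is less advanced than H4-C8, and H4-C8 is further along than H7-O2 at the transition state of the hydrogen member.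

The two breaking bonds deserve the same question. At the transition state of the methyl member, H7-N7 is less advanced than B4-H4, and at the transition state of the hydrogen member, H7-N7 is less advanced than B4-H4.

Do the members differ anywhere in these shares of change? The two members are about the same in the mean share of their change in bond order that the four forming and breaking bonds have made, the share of its change in bond order that H7-O2 has made, the share of its change in bond order that H4-C8 has made, the share of its change in bond order that H7-N7 has made, the share of its change in bond order that B4-H4 has made and the synchronicity, all at the transition state.

Where does each reaction end, once the products have separated? The reaction energy in electronic energy between the separate, relaxed molecules of the two sides at ωB97M-V/def2-TZVP//B3LYP-D3(BJ)/def2-SVP in the gas phase for the hydrogen member, -27.6 kcal/mol, is lower than that for the methyl member, -21.7 kcal/mol.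

One check remains: what does the level of the geometries give for the two barriers? The barrier in electronic energy above the separated molecules at B3LYP-D3(BJ)/def2-SVP in the gas phase for the methyl member, -4.0 kcal/mol, is higher than that for the hydrogen member, -7.6 kcal/mol.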